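What sits at the reacting atoms? In `C[CH-:2][NH+:8]=[CH2:1]`, C2 bears a methyl group, a hydrogen and the formal negative charge, and it is bonded to N8, which bears a hydrogen and the formal positive charge. N8 is doubly bonded to C1, a methylene end. In `N[CH:9]=O`, formamide, C9 bears an amino group, a doubly bonded oxygen and H9.

What is the whole step as drawn? It is `C[CH-:2][NH+:8]=[CH2:1].N[CH:9]=O>>C[CH:2]([C:9](N)=O)[NH:8][CH3:1]`. A class here gathers steps in which the same bonds change; in this step a carbon-carbon bond forms, a carbon-hydrogen bond forms, a carbon-hydrogen bond breaks and a carbon-nitrogen double bond becomes a single bond; its fellow members are steps that start from two molecules, from a public data set, recomputed here. In the steps of one class the same bonds change and the same ones share an atom; the members have at most 10 non-hydrogen atoms.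

Which bonds change between which atoms? C2-C9 forms, joining the carbon with the formal negative charge to the carbonyl carbon of formamide. C9-H9 breaks and C1-H9 forms, so H9 passes from the carbonyl carbon to the methylene end.

What is new in the product? C2 now bears C9 as well as its methyl group, its hydrogen and N8. C9 is now an amide carbon bonded to C2. C1 is now a methyl group on N8, and N8 is a neutral amine nitrogen. The product carries no formal charges.

Barriers from the separated molecules, in electronic energy, in the gas phase, on geometries optimised at B3LYP-D3(BJ)/def2-SVP. At B3LYP/def2-SVP this step's barrier is 19.7 kcal/mol, at B3LYP-D3(BJ)/def2-SVP 14.3 kcal/mol: a move by -5.4 kcal/mol. In its class, 78 steps computed alike, the same change comes to -5.6 kcal/mol in the median and to between -7.5 kcal/mol and -4.2 kcal/mol in eight of ten: this step lies inside that span. For a next step of this class computed alike, add the class's median to its barrier at B3LYP/def2-SVP and allow 1.9 kcal/mol either way for the barrier at B3LYP-D3(BJ)/def2-SVP: it held in eight of ten or more of these steps. With nothing added this step's barrier at B3LYP/def2-SVP lies 5.4 kcal/mol from the one at B3LYP-D3(BJ)/def2-SVP; the class's median brings it to 14.1 kcal/mol, which is 0.2 kcal/mol off: within the allowance. This step is one of the 78 steps counted.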